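`CC(=O)[N-:7][N+:5](C)=[CH2:2].c1coc(C[C:4]#[CH:8])n1>>CC(=O)[N:7]1[N:5](C)[CH2:2][C:4](Cc2ncco2)=[CH:8]1`

`CC(=O)[N-:7][N+:5](C)=[CH2:2].FC(F)(F)C[C:4]#[CH:8]>>CC(=O)[N:7]1[N:5](C)[CH2:2][C:4](CC(F)(F)F)=[CH:8]1`

As drawn, from left to right, either reaction is a 1,3-dipolar cycloaddition of an azomethine imine to an alkyne.

The single change between the two structures lies in the alkyne: the oxazol-2-yl member carries an oxazol-2-yl group where the trifluoromethyl member carries a trifluoromethyl group. The oxazol-2-yl group is a five-membered ring of three carbons, one oxygen and one nitrogen, attached through the ring carbon between oxygen and nitrogen. The trifluoromethyl group is a single carbon bearing three fluorines. Either group is bonded to a methylene carbon, and this methylene carbon is bonded to C4, a reacting atom. The group thus stands one atom away from C4, and its own atoms take no part in the bond changes. In both alkynes, C4 and the terminal carbon C8 are joined by a triple bond, and C8 bears a hydrogen. The azomethine imine is the same in both members. Its methylene end, C2, is double-bonded to N5, which bears a methyl group and a positive formal charge. N5 is bonded to N7, which bears an acetyl group and a negative formal charge. Two bonds form, C2-C4 and N7-C8, and none breaks. C2-N5 drops to a single bond, and C4-C8 becomes a double bond. Each product is a neutral five-membered ring of N7, N5, C2, C4 and C8, with the two nitrogens still bonded to each other.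

No lower barrier is named where the two lie within 1.0 kcal/mol; the energies at both levels rest on the geometries optimised at B3LYP-D3(BJ)/def2-SVP; all barriers here are electronic energies in the gas phase; for either member a barrier is the height above the separated molecules.

At B3LYP/def2-SVP the calculation gives 14.6 kcal/mol for the oxazol-2-yl member and 14.8 kcal/mol for the trifluoromethyl member; with 0.2 kcal/mol between the two, the barriers are too close to call.

The oxazol-2-yl member's barrier stands at 5.3 kcal/mol and the trifluoromethyl member's at 6.6 kcal/mol at B3LYP-D3(BJ)/def2-SVP: the oxazol-2-yl member has the lower barrier, by 1.3 kcal/mol.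

Going from B3LYP/def2-SVP to B3LYP-D3(BJ)/def2-SVP, the barrier of the oxazol-2-yl member moves by -9.3 kcal/mol, that of the trifluoromethyl member by -8.2 kcal/mol; the trifluoromethyl member's barrier less the oxazol-2-yl member's makes a gap of +0.2 kcal/mol before the change and of +1.3 kcal/mol after, a move of 1.1 kcal/mol.

With 150 pairs of 171 reactions of this class counted, barriers move by 8.2 kcal/mol in the median, gaps by 0.5 kcal/mol, each taken without its sign; in eight of ten pairs the gap moves by 1.1 kcal/mol at most; the order that is called at B3LYP/def2-SVP, in 103 pairs, stands at B3LYP-D3(BJ)/def2-SVP in 94, is turned round in 1 and is too close to call in 8; this pair is among those counted.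

Should a further pair of this class come up, what the gap is at B3LYP/def2-SVP serves as the estimate at B3LYP-D3(BJ)/def2-SVP, and eight of ten stay within 1.1 kcal/mol of that; a single barrier is another matter: its median move, 8.2 kcal/mol, is at least twice the gap's, 0.5 kcal/mol; the 1.1 kcal/mol comes from the spread of the gaps' moves and says nothing of the error of either level.

For this pair the gap's move is 1.1 kcal/mol: within the 1.1 kcal/mol that covers eight cases of ten; at B3LYP/def2-SVP the two are too close to call; at B3LYP-D3(BJ)/def2-SVP the oxazol-2-yl member has the lower barrier.

How often such an estimate holds was counted on some computed cases of the class; for further cases it may hold less often.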